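What stands on and next to the reacting atoms in `CC(C)(C1CCCC1)[CH:2]=[O+:5][BH3-:3]>>CC(C)(C1CCCC1)[CH2:2][O:5][BH2:3]`? C2 carries one hydrogen that takes no part in the change, and its carbon neighbour is a quaternary carbon. That neighbour bears two methyl groups and a cyclopentyl ring. The ring is a saturated carbocycle of five atoms, joined through one of them. O5 bears no group of its own and links C2 to B3. B3 carries H3 and two other hydrogens, and no carbon group.

As drawn, from left to right, this step is a hydride shift from boron to carbon in the Lewis adduct of a borane and a carbonyl compound.

What is the molecule on the left? In `[BH3-:3][O+:5]=[CH:2]C(C)(C)C1CCCC1` an aldehyde is bound through its oxygen to a borane unit. C2-O5 is drawn as a double bond, and O5-B3 as a single bond. The drawing puts a formal positive charge on O5 and a formal negative charge on B3. The carbonyl carbon C2 and the boron B3 are both direct neighbours of O5, and they are not bonded to each other.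

What is the molecule on the right? In `[BH2:3][O:5][CH2:2]C(C)(C)C1CCCC1` the same heavy atoms stand in the same sequence, and the molecule is an alkoxyborane. C2 is now a methylene carbon with two hydrogens, one of which is the former H3. B3 has two hydrogens. The drawing shows no formal charge on any atom.

Which bonds change between these two structures? H3-C2 forms. B3-H3 breaks. H3 thus passes from the boron to the carbon, between two neighbours of the same oxygen. C2-O5 drops to a single bond. B3-O5 is drawn as a single bond on both sides.

What stays as it was? The quaternary carbon, its two methyl groups and the cyclopentyl ring appear unchanged on both sides, and so does the link from that carbon to C2. The hydrogen already on C2 stays there, and the two other hydrogens stay on B3.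

Energies are electronic, at B3LYP-D3(BJ)/def2-SVP in the gas phase, counted from the minimum at the reactant end of the path; how far a bond has come means the share made of its change in Wiberg bond order between the path's two ends. The step has a barrier of 15.4 kcal/mol and a reaction energy of -35.5 kcal/mol. The saddle point has H3-C2 at 2.09 Å (bond order 0.06) and B3-H3 at 1.24 Å (bond order 0.87).

The 238 steps of its class, computed alike, have a median of 9% for how far the two forming and breaking bonds have come at the saddle point, and eight of ten lie between 5% and 13%; here it is 7% on the mean: this step lies inside that span. Up to a reaction energy of -37.7 kcal/mol, their median, these steps make up the more downhill half, with saddle points at a median of 11%; the other half at 8%: 3 points apart, the more downhill half the further along, but step by step the tie is weak (a correlation of -0.25 between reaction energy and progress; short of -0.50): in this class the two halves do not part clearly; this step is of the less downhill half. Its class beside two others computed alike, in the order of their median reaction energies; each gives that median and the median of how far the bonds have come at the saddle points: this step's class, 238 steps: -37.7 kcal/mol, 9%; a hetero-Diels-Alder reaction of a diene with a heterodienophile, 617 steps: -15.4 kcal/mol, 43%; a [2+2] cycloreversion of a beta-lactam to an alkene and an isocyanate, 36 steps: +13.8 kcal/mol, 66%. On a next step of this step's class allow for 4 points to either side of the class's median: eight of ten or more of its steps lie within that.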